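Student: How high is the barrier for losing dihydrogen from `C[C@H]1C[C@@]2(O)C[C@@H]12`, and how close did a guess from the structures alone come?

The forecaster could see the drawn structures, the list of bonds that change, and the method that would be used. It could see no energy, no distance and no bond order. Let us begin where it began, with the labelled reaction `O[C@@]12C[C@H:4]([CH3:1])[C@@H:8]1[CH2:6]2>>OC1(C[CH:4]=[CH2:1])[CH:6]=[CH:8]1.[H][H]`. The reactant is a bicycle in which a four-membered and a three-membered ring share one bond. C4 sits in the four-membered ring and carries the methyl carbon C1. C8 belongs to both rings, and C6 is the methylene carbon of the three-membered ring. C4-C8 breaks, and the four-membered ring opens. C1-H1 breaks and C6-H6 breaks, while H1-H6 forms. C1-C4 rises to a double bond, and C6-C8 rises to a double bond inside the small ring. The reacting atoms H1, C1, C4, C8, C6 and H6 make a ring of six.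

From this the forecaster reasoned toward a barrier. It expected the opening of the bicycle to help. It also expected the cyclopropene product to be costly, and it reasoned that two bonds from carbon to hydrogen would have to be given up for a single bond between the hydrogens. The forecaster argued that the two hydrogens would have to approach each other while still held by carbon, and that the hydroxyl group would take no part. For the geometry, the forecaster thought that C4-C8 should be weak and should therefore be stretched a good way at the saddle point. It expected C6-H6 to be stretched moderately. The forecaster judged that the carbon-carbon bond would be largely gone and that the carbon-hydrogen bonds would be only partly gone. The forecaster concluded that the transition state would be central.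

Now to the calculation, geometry before energy. It starts from a C4-C8 distance of 1.54 Å at the reactant end of the path and a C6-H6 distance of 1.10 Å. At the saddle point it gives H1-H6 at 0.93 Å and C1-H1 at 1.57 Å and C4-C8 at 2.37 Å and C6-H6 at 1.50 Å at the transition state. The motion across the saddle has a single imaginary frequency of 1076i cm-1, and the path runs in one stage. To ask how far each bond has gone we need a measure: by bond order is meant the Wiberg bond order in the IAO basis, by charge the IAO charge, at B3LYP-D3(BJ)/def2-SVP. On that measure the calculation finds that C4-C8 has made 69% of its change in bond order at the transition state, and that C6-H6 has made 62% of its change in bond order. Over the whole set, the four forming and breaking bonds have made 63% of their change in bond order on average.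

For the energy a convention is needed: what follows is electronic energy at ωB97M-V/def2-TZVP on geometries from B3LYP-D3(BJ)/def2-SVP in the gas phase wherever nothing else is named, with each barrier counted from the minimum at the reactant end of the path. The calculation gives a barrier of 100.9 kcal/mol in electronic energy above the minimum at the reactant end of the path at ωB97M-V/def2-TZVP//B3LYP-D3(BJ)/def2-SVP in the gas phase. For the step as a whole it gives a reaction energy of 56.3 kcal/mol in electronic energy between the minima at the two ends of the path at ωB97M-V/def2-TZVP//B3LYP-D3(BJ)/def2-SVP in the gas phase.

That leaves the guesses, one at a time. On the climb, the blind forecast of 57.0 kcal/mol for the barrier in electronic energy above the minimum at the reactant end of the path at ωB97M-V/def2-TZVP//B3LYP-D3(BJ)/def2-SVP in the gas phase came out 43.9 kcal/mol too low. On the carbon-carbon bond, the blind forecast of 2.15 Å for C4-C8 at the transition state came out 0.22 Å too short. On the bond from the ring methylene to its hydrogen, the forecast of 1.45 Å for C6-H6 came out 0.05 Å too short, which counts as a hit. On the place of the saddle point along the path, the blind forecast that the transition state would be central does not hold: this is a late transition state.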